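In `C[C:1](=O)[O:7]/[C:8](C)=[CH:5]\[C:6](C)=[N:2]\c1ccncc1>>C[C:1](=O)[N:2](c1ccncc1)/[C:6](C)=[CH:5]\[C:8](C)=[O:7]`, the reactant carries an acetyl group on O7 and a pyridine ring on N2, attached through the ring carbon opposite the ring nitrogen. The step drawn here, read from left to right, is a 1,5-shift of an acyl group from oxygen to nitrogen. An open chain of five atoms runs from O7 through C8, C5 and C6 to N2. In the reactant, C8 bears a methyl group and is joined to O7 by a single bond and to C5 by a double bond. C5 bears one hydrogen and is joined to C6 by a single bond. C6 bears another methyl group and is joined to N2 by a double bond. N2 has two neighbours, C6 and the pyridine ring. C1 is the carbonyl carbon of the acetyl group: it bears a methyl group and a doubly bonded oxygen, and its single bond to O7 ties the group to the chain. C1 and N2 are unbonded in the reactant, and the chain is the sole link between them. In the step, the new bond N2-C1 forms and O7-C1 breaks. Four bonds of the chain change as well: C6-C5 rises to a double bond, C8-O7 rises to a double bond, N2-C6 drops to a single bond, and C5-C8 drops to a single bond. In the product `C[C:8](=[O:7])/[CH:5]=[C:6](/C)[N:2]([C:1](C)=O)c1ccncc1`, N2 bears three groups, namely the acetyl group, the pyridine ring and C6, and O7 is now the carbonyl oxygen on C8. C6 keeps its methyl group, C8 keeps its methyl group, and C5 keeps its hydrogen. Counted from the reactant at its lowest located minimum: electronic energies, gas phase, geometries from B3LYP-D3(BJ)/def2-SVP throughout. -1.1 kcal/mol: by so much this step's barrier moves from M06-2X/def2-TZVP, 11.5 kcal/mol, to ωB97M-V/def2-TZVP, 10.4 kcal/mol. The 96 steps of its class computed alike show -0.8 kcal/mol in the median for that change, eight of ten between -1.8 kcal/mol and -0.5 kcal/mol: this step lies inside that span. In eight of ten or more of these steps the class's median, added to the barrier at M06-2X/def2-TZVP, gave the barrier at ωB97M-V/def2-TZVP to within 1.0 kcal/mol: on a next step of the class computed alike allow for that much. This step's own sum, 10.7 kcal/mol, misses its barrier at ωB97M-V/def2-TZVP by 0.3 kcal/mol: within the allowance; with nothing added the two barriers lie 1.1 kcal/mol apart; this step is one of the 96 steps counted.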